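`C[C:3]1=[C:8](c2ccncc2)[CH2:7][N:1]=[N:2][CH2:4]1>>C[C:3]([C:8](c1ccncc1)=[CH2:7])=[CH2:4].[N:1]#[N:2]`

`C[C:3]1=[C:8](F)[CH2:7][N:1]=[N:2][CH2:4]1>>C[C:3]([C:8](F)=[CH2:7])=[CH2:4].[N:1]#[N:2]`

The two reactions shown share their class: either one, taken from left to right as drawn, is a retro-Diels-Alder loss of dinitrogen from a 3,6-dihydropyridazine to a diene.

The single change between the two structures is the group on C8: a 4-pyridyl ring in the 4-pyridyl member, a fluorine atom in the fluoro member. On the left-hand side of each reaction stands one molecule, a six-membered ring with two neighbouring nitrogen atoms. On the right-hand side stand two molecules, dinitrogen and an open-chain diene. The bonds change alike in both members. Two bonds are gone: C7-N1 and C4-N2. N1 and N2 make up the dinitrogen molecule, and N2-N1, a double bond on the left-hand side, is a triple bond on the right-hand side. C7-C8 and C3-C4, single bonds on the left-hand side, are double bonds on the right-hand side. C8-C3, a double bond on the left-hand side, drops to a single bond and links the two double bonds of the diene. The changed group sits directly on C8 on both sides, and C8 is itself an atom whose bonds change. On the left-hand side C8 is a ring carbon next to C7, the atom bonded to N1. On the right-hand side C8 is an inner carbon of the diene, with C7 as the methylene end of its double bond. C4 and the two nitrogen atoms are further off.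

The four numbers rest on the structures optimised in the gas phase; neither the kind of energy nor the level changes: each number is an electronic reaction energy at B3LYP-D3(BJ)/def2-SVP; one definition serves both members: right-hand side less left-hand side, taken between the separate, relaxed molecules of the two sides; two reaction energies within 1.0 kcal/mol of each other are too close to call; otherwise the more negative one is named as the lower.

In the gas phase the reaction energy of the 4-pyridyl member is -28.9 kcal/mol and that of the fluoro member -33.4 kcal/mol: the fluoro member is lower in reaction energy by 4.5 kcal/mol.

In a conductor-like polarizable continuum model of acetonitrile, -24.8 kcal/mol is computed as the reaction energy of the 4-pyridyl member, -30.0 kcal/mol as that of the fluoro member: the fluoro member is lower in reaction energy by 5.2 kcal/mol.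

The fluoro member's reaction energy less the 4-pyridyl member's equals the energy of an exchange on paper, in which the fluoro member's reaction runs forwards and the 4-pyridyl member's backwards.

The step from the gas phase to the conductor-like model of acetonitrile changes the reaction energy of the 4-pyridyl member by +4.1 kcal/mol and that of the fluoro member by +3.4 kcal/mol; that takes the difference from -4.5 kcal/mol to -5.2 kcal/mol: a change of 0.7 kcal/mol.

For 315 counted pairs from 253 reactions of the class, the median shift of a reaction energy is 3.2 kcal/mol in size, the median change of a difference 0.4 kcal/mol; eight in ten differences change by 0.8 kcal/mol or less; 240 pairs can be ranked in the gas phase, and in the conductor-like model of acetonitrile the ranking is unchanged in 221, reversed in 1 and lost, as too close, in 18; the pairs counted for the class include this pair.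

Given a further pair from this class, no correction is applied: the difference in the gas phase is taken over in the conductor-like model of acetonitrile, and eight times out of ten that misses by 0.8 kcal/mol or less; the lower member stays the lower in 221 of 240 pairs that can be ranked; for a single reaction energy the median shift is 3.2 kcal/mol: at least twice a difference's 0.4 kcal/mol; the accuracy of the continuum model is not what these counts test.

For this pair the rule is off by 0.7 kcal/mol, a miss within the 0.8 kcal/mol that covers eight pairs in ten; the ranking is the same both times: the fluoro member lies lower in the gas phase and in the conductor-like model of acetonitrile.

How often such an estimate holds was counted on some computed cases of the class; for further cases it may hold less often.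

The gas-phase reaction energies are better taken from ωB97M-V/def2-TZVP, which on the same geometries gives -34.7 kcal/mol for the 4-pyridyl member and -38.9 kcal/mol for the fluoro member.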